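Which bonds change between which atoms in `C[C:3]1=[CH:4][CH2:6][CH:11]=[C:5](c2cccc(C#N)c2)[CH2:10]1>>C[c:3]1[cH:4][cH:6][cH:11][c:5](-c2cccc(C#N)c2)[cH:10]1.[H][H]`, and how far and which way is its barrier corrected?

As drawn, from left to right, this step is a loss of dihydrogen from a cyclohexa-1,4-diene to an arene.

A methyl group sits on C3, and a phenyl ring sits on C5, with a cyano group meta to its bond to C5. C3 and C5 are the two ring neighbours of C10, and each is the end of a double bond: C3 to C4 and C5 to C11. The ring of the diene has six carbon atoms, in the order C3, C4, C6, C11, C5, C10. C4 and C11 each bear one hydrogen, and they are the ring neighbours of C6. C6 and C10 are the two methylene carbons; they stand opposite each other in the ring, and neither carries a substituent. H6 is one of the two hydrogens on C6, and H10 is one of the two on C10.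

Two bonds break, C6-H6 and C10-H10, and one forms, H6-H10, which makes the dihydrogen molecule. The other changes lie in the ring. C6-C4, C6-C11, C3-C10 and C10-C5, single bonds in the diene, gain double-bond character. C4-C3 and C5-C11, the double bonds of the diene, lose double-bond character. The methyl group, the cyano group and the phenyl ring are drawn unchanged on both sides. The arene product is `C[c:3]1[cH:4][cH:6][cH:11][c:5](-c2cccc(C#N)c2)[cH:10]1`: new in it is the benzene ring made of the six ring carbons, in which C6 and C10 each bear one hydrogen.

B3LYP-D3(BJ)/def2-SVP, gas phase, for energies, geometries and harmonic frequencies alike; in this class one molecule passes through the saddle point, and both barriers count from the reactant at its lowest located minimum. Vibrations keep half a quantum each even at absolute zero: the zero-point energy; its change on the way to the saddle point goes into the barrier. A correction of -4.6 kcal/mol leads from 46.5 kcal/mol in electronic energy to 41.9 kcal/mol with zero-point energy. Four in five of 74 counted reactions of the class show a correction from -5.0 kcal/mol to -4.4 kcal/mol, median -4.6 kcal/mol. What to try on a further reaction of the class: take off 4.6 kcal/mol, allow a margin of 0.4 kcal/mol; at least four cases in five stayed inside that. Here: 41.9 kcal/mol with the median correction, 41.9 kcal/mol by the calculation: 0.0 kcal/mol apart, inside the margin.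

How often such an estimate holds was counted on some computed cases of the class; for further cases it may hold less often.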